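`FC(F)(F)[C:8]1=[C:5](c2ccccc2)[C@@H:4]2CC[C@H:9]1[C:6]2=[O:3]`

C4-C6 and C9-C6 are the two bonds to watch in the reaction as drawn, `FC(F)(F)[C:8]1=[C:5](c2ccccc2)[C@@H:4]2CC[C@H:9]1[C:6]2=[O:3]>>[O+:3]#[C-:6].FC(F)(F)[C:8]1=[CH:9]CC[CH:4]=[C:5]1c1ccccc1`. As drawn, from left to right, this step is a cheletropic loss of carbon monoxide from a cyclic ketone to a diene.

What is the starting molecule? The reactant `FC(F)(F)[C:8]1=[C:5](c2ccccc2)[C@@H:4]2CC[C@H:9]1[C:6]2=[O:3]` is a bicyclic ketone. C6 carries O3 as its carbonyl oxygen and has C4 and C9 as its only other neighbours, so it forms a one-atom bridge between those two carbons. Another link between C4 and C9 runs through two methylene carbons. The remaining link runs through C5 and C8, which are joined by a double bond. C4, C5, C8, C9 and the two methylene carbons make up a six-membered ring, and C6 spans it.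

Which bonds break? C4-C6 breaks and C9-C6 breaks. These are the two bonds that hold the bridge in place, and both belong to C6, so C6 and O3 leave as one unit, `[C-]#[O+]`. One molecule goes in and two come out. No bond forms between atoms that were unconnected in the reactant.

What becomes of the bonds that stay? The other changes are changes of order. C6-O3, a double bond as drawn in the ketone, rises to the triple bond of the small product. Inside the six-membered ring, C4-C5 rises to a double bond, C8-C9 rises to a double bond, and C5-C8 drops to a single bond. The ring stays whole in `FC(F)(F)[C:8]1=[CH:9]CC[CH:4]=[C:5]1c1ccccc1`, a diene whose two double bonds are joined through C5-C8.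

What sits at the reacting atoms? C4 and C9 each carry one hydrogen and each is bonded to one of the methylene carbons, and both are stereocentres in the reactant. Their other neighbours differ. C5, next to C4, carries a phenyl group; C8, next to C9, carries a trifluoromethyl group. So the two sides of the reactant differ as drawn: C4-C6 lies on the phenyl side and C9-C6 on the trifluoromethyl side. Both groups stay on their carbons in the diene, where they stand on neighbouring atoms, C5 and C8.

How far a bond has come means the share that it has made of its change in Wiberg bond order between the path's two ends; energies are electronic, at B3LYP-D3(BJ)/def2-SVP, in the gas phase, counted from the minimum at the reactant end of the path. The barrier comes to 35.6 kcal/mol, the reaction energy to +8.8 kcal/mol. The saddle point has C4-C6 at 2.08 Å (bond order 0.40) and C9-C6 at 2.12 Å (bond order 0.38).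

57%: so far, on the mean, the two breaking bonds have come at the saddle point; over 333 steps of the class, computed alike, the median is 58%, and the middle eight tenths run from 56% to 60%: this step lies at the lower edge of that span, within a point of its end. Of these steps the half with a reaction energy of +28.4 kcal/mol or under has its saddle points at a median of 57%, the other half at 58%: within a point of each other: in this class the two halves do not part; this step is of the less uphill half. Beside two other classes computed alike, from the most downhill on, each with its median reaction energy and the median of how far the bonds have come at its saddle points: a 1,3-dipolar cycloaddition of a nitrile ylide to an alkene, 166 steps: -61.9 kcal/mol, 23%; a four-electron ring opening of a 2H-oxete, 209 steps: -27.6 kcal/mol, 48%; this step's class, 333 steps: +28.4 kcal/mol, 58%. On a next step of this step's class allow for 2 points to either side of the class's median: eight of ten or more of its steps lie within that. At the more reliable ωB97M-V/def2-TZVP the median reaction energy for the 1,3-dipolar cycloaddition of a nitrile ylide to an alkene would be about -70 kcal/mol in place of -61.9 kcal/mol.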